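In `[CH2:3]=[N+:8]1CCC(=O)[N-:7]1` the methylene end C3 sits on the positively charged N8, and the negatively charged N7 beside it is bonded to the carbonyl carbon. That ring has five atoms. In `[CH:1]#[C:5]CC#N` C1 is the terminal carbon of the triple bond and bears a hydrogen, while C5 carries the cyanomethyl group.

What do the two molecules make? The reaction as drawn is `O=C1CC[N+:8](=[CH2:3])[N-:7]1.N#CC[C:5]#[CH:1]>>N#CC[C:5]1=[CH:1][N:7]2C(=O)CC[N:8]2[CH2:3]1`. 

As drawn, from left to right, this step is a 1,3-dipolar cycloaddition of an azomethine imine to an alkyne. 

C3-C5 and N7-C1 are the new bonds, so a new ring closes. C3-N8 drops to a single bond, and C5-C1 drops to a double bond.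

What might one forecast from these structures alone? The forecaster reasoned that the acyl group beside N7 would spread the negative charge and make the dipole less reactive. It judged that the alkyne carried no strong activating group. From these two points the forecaster inferred a figure for the barrier. For the reaction energy, the forecaster reasoned that two pi bonds would be traded for two new single bonds. It also expected the ring closure to relieve the charge separation of the dipole.

How high is the barrier, then? The setting, unless another is named: electronic energy, ωB97M-V/def2-TZVP//B3LYP-D3(BJ)/def2-SVP, the gas phase, with a barrier measured from the separated molecules. The calculation gives a barrier that comes to 8.0 kcal/mol in electronic energy above the separated molecules at ωB97M-V/def2-TZVP//B3LYP-D3(BJ)/def2-SVP in the gas phase. The blind forecast of 16.0 kcal/mol for the barrier in electronic energy above the separated molecules at ωB97M-V/def2-TZVP//B3LYP-D3(BJ)/def2-SVP in the gas phase turned out 8.0 kcal/mol too high.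

Does that number change with the kind of energy? Counting zero-point vibration leaves a barrier that comes to 9.4 kcal/mol in electronic energy with zero-point energy above the separated molecules at ωB97M-V/def2-TZVP//B3LYP-D3(BJ)/def2-SVP in the gas phase. The enthalpy of activation is the enthalpy difference between the saddle point and the separated molecules. Its value appears as a barrier that comes to 8.8 kcal/mol in enthalpy above the separated molecules at ωB97M-V/def2-TZVP//B3LYP-D3(BJ)/def2-SVP in the gas phase. Free energy brings a barrier that comes to 22.2 kcal/mol in free energy (harmonic, 1 atm) above the separated molecules at ωB97M-V/def2-TZVP//B3LYP-D3(BJ)/def2-SVP in the gas phase. The treatment of low modes brings a barrier that comes to 22.7 kcal/mol in free energy (low modes after Grimme, 1 atm) above the separated molecules at ωB97M-V/def2-TZVP//B3LYP-D3(BJ)/def2-SVP in the gas phase. A change of standard state brings a barrier that comes to 20.3 kcal/mol in free energy (harmonic, 1 M) above the separated molecules at ωB97M-V/def2-TZVP//B3LYP-D3(BJ)/def2-SVP in the gas phase. Both changes at once bring a barrier that comes to 20.8 kcal/mol in free energy (low modes after Grimme, 1 M) above the separated molecules at ωB97M-V/def2-TZVP//B3LYP-D3(BJ)/def2-SVP in the gas phase.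

What if the geometries stay and the method changes? Keeping the structures of the saddle point and of the minima on both sides as B3LYP-D3(BJ)/def2-SVP gave them, the barrier in electronic energy above the separated molecules in the gas phase is 3.9 kcal/mol at B3LYP-D3(BJ)/def2-SVP, 11.0 kcal/mol at B3LYP/6-31G(d), 9.0 kcal/mol at M06-2X/def2-TZVP, 10.0 kcal/mol at ωB97X-D/def2-TZVP and 8.0 kcal/mol at ωB97M-V/def2-TZVP. 

How does each method compare with the one that made the geometries? In the first comparison, set against B3LYP-D3(BJ)/def2-SVP, B3LYP/6-31G(d)//B3LYP-D3(BJ)/def2-SVP raises the barrier, counted from the separated molecules, by 7.1 kcal/mol; both barriers are in electronic energy in the gas phase. In the second, set against B3LYP-D3(BJ)/def2-SVP, M06-2X/def2-TZVP//B3LYP-D3(BJ)/def2-SVP raises the barrier, counted from the separated molecules, by 5.1 kcal/mol; both barriers are in electronic energy in the gas phase. In the third, set against B3LYP-D3(BJ)/def2-SVP, ωB97X-D/def2-TZVP//B3LYP-D3(BJ)/def2-SVP raises the barrier, counted from the separated molecules, by 6.1 kcal/mol; both barriers are in electronic energy in the gas phase.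

And the surrounding medium? One pair of continuum models covers the weakly polar case: going from the gas phase to a conductor-like polarizable continuum model of toluene at B3LYP-D3(BJ)/def2-SVP, in electronic energy, raises the barrier, counted from the separated molecules, by 3.5 kcal/mol. Its partner is next: going from the gas phase to the SMD (solvation model based on density) continuum model of toluene at B3LYP-D3(BJ)/def2-SVP, in electronic energy, raises the barrier, counted from the separated molecules, by 2.8 kcal/mol. The second pair follows: going from the gas phase to a conductor-like polarizable continuum model of acetonitrile at B3LYP-D3(BJ)/def2-SVP, in electronic energy, raises the barrier, counted from the separated molecules, by 6.8 kcal/mol. Its partner closes the series: going from the gas phase to the SMD (solvation model based on density) continuum model of acetonitrile at B3LYP-D3(BJ)/def2-SVP, in electronic energy, raises the barrier, counted from the separated molecules, by 6.0 kcal/mol.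

Where does the step lead? The step has a reaction energy of -61.2 kcal/mol in electronic energy between the separate, relaxed molecules of the two sides at ωB97M-V/def2-TZVP//B3LYP-D3(BJ)/def2-SVP in the gas phase. The blind forecast of -57.0 kcal/mol for the reaction energy in electronic energy between the separate, relaxed molecules of the two sides at ωB97M-V/def2-TZVP//B3LYP-D3(BJ)/def2-SVP in the gas phase turned out 4.2 kcal/mol too high. The path has a reaction energy of -51.9 kcal/mol in electronic energy between the minima at the two ends of the path at ωB97M-V/def2-TZVP//B3LYP-D3(BJ)/def2-SVP in the gas phase. The geometry method has a reaction energy of -52.5 kcal/mol in electronic energy between the minima at the two ends of the path at B3LYP-D3(BJ)/def2-SVP in the gas phase.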